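The bonds to be made and broken stand in the labelled reaction `N#C/[CH:8]=[CH:5]/[CH2:1][B:2](Cl)Cl>>N#C[C@H:8]([CH:5]=[CH2:1])[B:2](Cl)Cl`: B2-C8 forms and B2-C1 breaks. The step drawn here, read from left to right, is a 1,3-borotropic shift of an allylboron compound.

The reactant, `N#C/[CH:8]=[CH:5]/[CH2:1][B:2](Cl)Cl`, is built on a chain of three carbon atoms, C1, C5 and C8. C1 is a methylene carbon with two hydrogens, and it is bonded to C5 and to B2. C5 holds one hydrogen and stands in the middle of the chain. C8 holds one hydrogen and the cyano group. A double bond joins C5 to C8, and it is drawn trans, with C1 and the cyano group on opposite sides. B2 carries two chlorine atoms and one carbon, and neither structure shows a formal charge.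

The product, `[CH2:1]=[CH:5][C@@H:8](C#N)[B:2](Cl)Cl`, is an isomer of the reactant. Boron is now bonded to C8, which has four different substituents: hydrogen, the cyano group, the dichloroboryl group and the vinyl group. The product is drawn as a single configuration at C8. C5 still holds one hydrogen, and C1 is now a terminal methylene end with two hydrogens.

Four bonds of the chain and of boron therefore change in the same step. B2-C8 is the new bond and B2-C1 is lost. C1-C5 rises to a double bond. C5-C8 drops to a single bond. The dichloroboryl group thus passes from one end of the three-carbon chain to the other, and the double bond moves along the chain in the opposite sense. The two end carbons exchange their roles: C1 starts as the carbon that bears boron and ends as a carbon of the double bond, while C8 starts as a carbon of the double bond and ends as the carbon that bears boron.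

The groups at the reacting atoms stay in place. The two chlorine atoms remain on B2, every hydrogen remains on its carbon, and the cyano group remains on C8. Boron therefore leaves a methylene carbon and arrives at the carbon that bears the cyano group.

How far a bond has come means the share that it has made of its change in Wiberg bond order between the path's two ends; energies are electronic, at B3LYP-D3(BJ)/def2-SVP, in the gas phase, counted from the minimum at the reactant end of the path. 29.0 kcal/mol up to the saddle point, +6.2 kcal/mol from end to end of the path. The saddle point has B2-C8 at 1.83 Å (bond order 0.55) and B2-C1 at 1.84 Å (bond order 0.55). The 142 steps of its class, computed alike, have a median of 54% for how far the two forming and breaking bonds have come at the saddle point, and eight of ten lie between 50% and 59%; here it is 53% on the mean: this step lies inside that span. Cut in two at their median reaction energy, +4.5 kcal/mol, these steps part so: the less uphill half has its saddle points at a median of 52%, the other half at 54%: in this class the bonds have come less far at the saddle points of the less uphill steps; this step is of the more uphill half. Three classes computed alike, in the order of their median reaction energies, each with that median and with the median of how far the bonds have come at its saddle points: a diimide reduction of an alkene, 231 steps: -71.4 kcal/mol, 21%; a 1,3-dipolar cycloaddition of a nitrone to an imine, 70 steps: -11.9 kcal/mol, 44%; this step's class, 142 steps: +4.5 kcal/mol, 54%. Within 5 points of the median of this step's class: there lie eight of ten or more of its steps, and so much a next step of the class has to allow for; less far the less uphill that next step is.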